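On the left of `O=[C:8]=[CH2:1].O=[C:5]=[CH:2]F>>O=[C:8]1[CH2:1][C:5](=O)[C@@H:2]1F`, each molecule has one carbon that carries oxygen and one end carbon that carries everything else. As drawn, from left to right, this step is a [2+2] cycloaddition of two ketenes to a cyclobutane-1,3-dione. The left molecule, `O=[C:8]=[CH2:1]`, is the parent ketene. Its end carbon C1 holds two hydrogens, and its central carbon C8 has a double bond to oxygen and a second double bond to C1. The right molecule, `O=[C:5]=[CH:2]F`, is fluoroketene. Its chain runs from oxygen through the central carbon C5 to the end carbon C2, and C2 holds one hydrogen and one fluorine. Fluorine therefore stands directly on a reacting carbon, while C5 and C8 hold nothing beyond their oxygen and their neighbouring carbon.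

Four carbons take part, two from each molecule, and both oxygens and the fluorine stay on the carbons that hold them on the left. Two bonds form, and each joins an end carbon of one molecule to the central carbon of the other. C1-C5 is the new bond from the methylene end of the parent ketene to the central carbon of fluoroketene. C8-C2 is the new bond from the central carbon of the parent ketene to the fluorine-bearing carbon. C1-C8 drops to a single bond, and C2-C5 drops to a single bond.

The product `O=[C:8]1[CH2:1][C:5](=O)[CH:2]1F` is a four-membered carbon ring in the order C8, C1, C5, C2, with a carbon-oxygen double bond at C8 and at C5. C1 is now a methylene group between those two carbons, and C2 now bears a hydrogen and a fluorine but is not a stereocentre, despite its mark in the first drawing.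

Counted from the separated molecules; in this class two molecules meet at the saddle point; all at B3LYP-D3(BJ)/def2-SVP in the gas phase, the geometries and harmonic frequencies too. Vibrations keep half a quantum each even at absolute zero: the zero-point energy; its change on the way to the saddle point goes into the barrier. A correction of +1.9 kcal/mol leads from 5.9 kcal/mol in electronic energy to 7.8 kcal/mol with zero-point energy. Over 99 counted reactions of the class: a median of +1.2 kcal/mol, +0.7 kcal/mol to +1.7 kcal/mol for four in five. Adding 1.2 kcal/mol to the electronic barrier of each of these reactions gave the one with zero-point energy to within 0.5 kcal/mol in at least four cases in five: the margin to keep. Here: 5.9 kcal/mol plus 1.2 kcal/mol makes 7.1 kcal/mol, against 7.8 kcal/mol computed: 0.7 kcal/mol apart, outside the margin.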